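Student: How high is the barrier in `COCc1cccc([C:3]#[N+:7][S-:9])c1.[CH:5]#[CH:4]>>COCc1cccc(-[c:3]2[n:7][s:9][cH:4][cH:5]2)c1`, and what does its transition state look like?

Tutor: Let us go the way a forecaster went, with only the drawing at hand. The forecaster reasoned that the nitrile sulfide was a high-energy dipole that would fragment easily. As drawn, from left to right, this step is a 1,3-dipolar cycloaddition of a nitrile sulfide to an alkyne. Partner A is `COCc1cccc([C:3]#[N+:7][S-:9])c1`, which bears C3, N7 and S9, and partner B is `[CH:5]#[CH:4]`, which bears C4 and C5.

Now read the drawing with me. In partner A the aryl ring sits on C3, and that ring carries a methoxymethyl group in the meta position. N7 stands between C3 and S9, with the formal positive charge on N7 and the formal negative charge on S9. Partner B has nothing but C4, C5 and their two hydrogens, joined by a triple bond. Two new bonds form, C3-C5 and S9-C4. The product carries a five-membered ring with the aryl group on it.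

From there the forecaster reasoned that closing such a ring would release a great deal of energy. It expected this release to keep the barrier down. The forecaster argued that atomic size should decide the two lengths at the transition state. It expected the sulfur-carbon contact to be clearly longer than the carbon-carbon contact because of the large, soft sulfur terminus. The forecaster concluded that so exothermic a step should have an early transition state with both new bonds still long.

Now to the calculation, and to geometry before energy. The structure between the two sides has a single imaginary frequency of 383i cm-1. Along the path the bonds change in one stage. Of the stretching of the two forming bonds in the imaginary mode, C3-C5 makes up 77%.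

Start with the contact at the carbon end of the dipole. There the optimised structure has a C3-C5 distance of 2.28 Å at the transition state. The forecast of 2.25 Å for C3-C5 is 0.03 Å shorter than the calculated value and counts as a hit. Move to the sulfur end, where the same structure shows an S9-C4 distance of 2.77 Å. The forecast of 2.55 Å for S9-C4 is 0.22 Å shorter than the calculated value. For scale, the path ends with a C3-C5 distance of 1.44 Å at the product end of the path and an S9-C4 distance of 1.72 Å.

How far have the bonds come at the saddle point? For that question we need bond orders. The charges are IAO charges and the bond orders are of Wiberg's kind, in the IAO basis, at B3LYP-D3(BJ)/def2-SVP. The two new contacts show C3-C5 with a bond order of 0.24 at the transition state and S9-C4 with a bond order of 0.22. The multiple bonds of the partners appear as C3-N7 with a bond order of 2.15 and C5-C4 with a bond order of 2.70. The two forming bonds have made 19% of their change in bond order on average. The blind forecast that the transition state would be early holds: the saddle point is early.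

What about charge between the partners? Partner A has given up 0.04 e of charge at the transition state, and partner B has taken up 0.04 e of charge at the transition state. The sulfur terminus S9 carries -0.10 e on S9 at the reactant end of the path and then 0.03 e on S9 at the transition state. Next to that stand the frontier orbitals: the gap from the HOMO of partner A to the LUMO of partner B at B3LYP-D3(BJ)/def2-SVP, 6.7 eV, is larger than the gap from the HOMO of partner B to the LUMO of partner A at B3LYP-D3(BJ)/def2-SVP, 6.0 eV.

That brings us to energy, the first part of your question. Unless something else is named, an energy here is an enthalpy at ωB97M-V/def2-TZVP on geometries from B3LYP-D3(BJ)/def2-SVP in the gas phase, and a barrier is counted from the separated molecules. Over the whole step the calculation has a reaction energy of -85.2 kcal/mol in enthalpy between the separate, relaxed molecules of the two sides at ωB97M-V/def2-TZVP//B3LYP-D3(BJ)/def2-SVP in the gas phase.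

Reaching the saddle point has a price for each partner, and a return from their contact. The electronic distortion energy of partner B at B3LYP-D3(BJ)/def2-SVP in the gas phase, 5.4 kcal/mol, is smaller than that of partner A, 12.9 kcal/mol. The 12.9 kcal/mol of electronic energy to distort partner A, the 5.4 kcal/mol of electronic energy to distort partner B and the electronic interaction energy of -12.0 kcal/mol between them add up to the barrier of 6.3 kcal/mol in electronic energy above the separated molecules at B3LYP-D3(BJ)/def2-SVP in the gas phase.

Going from the gas phase to the SMD (solvation model based on density) continuum model of toluene at B3LYP-D3(BJ)/def2-SVP, in electronic energy, raises the barrier, counted from the separated molecules, by 1.6 kcal/mol. Going from the gas phase to the SMD (solvation model based on density) continuum model of acetonitrile at B3LYP-D3(BJ)/def2-SVP, in electronic energy, raises the barrier, counted from the separated molecules, by 2.3 kcal/mol.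

Now the height you asked about, seen across the levels. With the saddle point and the minima on both sides kept as optimised at B3LYP-D3(BJ)/def2-SVP, the barrier in enthalpy above the separated molecules in the gas phase comes to 6.3 kcal/mol at B3LYP-D3(BJ)/def2-SVP, 12.0 kcal/mol at B3LYP/6-31G(d), 6.1 kcal/mol at B3LYP-D3(BJ)/6-31G(d), 7.1 kcal/mol at PBE0-D3(BJ)/def2-TZVP and 10.2 kcal/mol at ωB97M-V/def2-TZVP. The blind forecast of 17.0 kcal/mol for the barrier in enthalpy above the separated molecules at ωB97M-V/def2-TZVP//B3LYP-D3(BJ)/def2-SVP in the gas phase lies 6.8 kcal/mol over the calculated value.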